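Bonds to make in `CC[c:9]1[n:10][n:3][cH:6][n:8][n:2]1.[CH:11]#[CH:5]>>CC[C@@:9]12[N:10]=[N:3][C@@H:6]([N:8]=[N:2]1)[CH:5]=[CH:11]2`: C9-C11 and C6-C5. As drawn, from left to right, this step is a Diels-Alder reaction of an azine with an alkyne. The azine is a six-membered ring of C9, N10, N3, C6, N8 and N2: four nitrogens and two carbons, with C9 and C6 opposite each other and the nitrogens in two adjacent pairs, N10 with N3 and N2 with N8. C9 carries the ethyl group and C6 carries a hydrogen. The alkyne is ethyne, C11 triple-bonded to C5, with one hydrogen on each carbon. C11 attaches to C9 and C5 attaches to C6, across the ring. No bond breaks as drawn. C9-N2, C9-N10, N3-C6 and N8-C6: each drops to a single bond. N2-N8 and N10-N3: each rises to a double bond. C11-C5 drops to a double bond. New in the product: C9 and C6 are bridgeheads linked by three two-atom bridges, and each has four single bonds, C9 to C11, two nitrogens and the ethyl group, C6 to C5, two nitrogens and its hydrogen. Both barriers start from the separated molecules; B3LYP-D3(BJ)/def2-SVP, gas phase, is the level of geometries, harmonic frequencies and energies alike; in this class two molecules meet at the saddle point. The energy that vibrations keep at absolute zero, the zero-point energy, differs between starting point and saddle point: that difference is added to the electronic barrier. With zero-point energy the barrier of this step reads 14.9 kcal/mol, in electronic energy 13.6 kcal/mol: they differ by the correction, +1.3 kcal/mol. 182 steps counted for the class: a median correction of +1.1 kcal/mol, four in five between +0.8 kcal/mol and +1.5 kcal/mol; this step's correction lies inside that range. The electronic barrier of a further step, raised by 1.1 kcal/mol, estimates the barrier with zero-point energy; the margin, 0.4 kcal/mol, was enough for at least four in five counted steps. Here: 14.7 kcal/mol by the sum, 14.9 kcal/mol by the calculation: 0.2 kcal/mol apart, inside the margin.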